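A: Here is the step: `O=C1CO[C@H:1]2[CH2:5][C@@H:6]12>>O=C1CO[CH:1]=[C:6]1[CH3:5]`. On seeing it, the forecaster thought of a three-membered ring that should open readily. In the reactant `O=C1CO[C@H:1]2[CH2:5][C@@H:6]12` the atoms C1, C5 and C6 make up a three-membered ring fused to a five-membered ring.

B: What changes, as drawn?

A: C1-C5 breaks. C6-H6 breaks and C5-H6 forms, so C5 is a methyl carbon in the product `[CH3:5][C:6]1=[CH:1]OCC1=O`. C1-C6 rises to a double bond.

B: How did the forecaster come to a barrier?

A: The forecaster reasoned that the oxygen on C1 would steady positive charge there as C1-C5 stretches. It reasoned that the carbonyl group next to C6 would steady negative charge as H6 departs. The forecaster expected this polarisation to ease the rearrangement compared with an unsubstituted three-membered ring. It thought the step would remain costly, because H6 should have to reach C5 while the ring is only partly open.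

B: And the geometry?

A: The forecaster expected C1-C5 to be clearly stretched but not gone, because the hydrogen delivery should need C5 close by. It guessed C6-H6 to be roughly midstream in its breaking. The forecaster thought the release of energy would push the transition state early. It reasoned that the large reorganisation would offset this, and it guessed a central transition state.

The data set of Grambow, Pattanaik and Green gives the saddle point and the energies at B97-D3/def2-mSVP: electronic energies with zero-point energy in the gas phase, each side as the set optimised it. Ours, at B3LYP-D3(BJ)/def2-SVP on the set's geometries, are the bond orders (Wiberg, IAO basis), the IAO charges and any energy named at that level. The set checked that the motion of the imaginary mode fits the bonds that change, and it reports no path followed down from the saddle point.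

B: Take the hydrogen's old bond at the saddle point.

A: The reacting atoms form a ring of four atoms there. The optimised structure has C6-H6 measuring 1.09 Å in the reactant, and then C6-H6 measuring 1.54 Å at the transition state. On that distance, the forecast of 1.35 Å for C6-H6 was 0.19 Å too short.

B: Where is H6 relative to its new partner?

A: C5-H6 at the transition state, 1.17 Å, is shorter than C6-H6, 1.54 Å. For reference, the methyl group shows C5-H6 measuring 1.10 Å in the product.

B: Now the ring bond.

A: The calculation finds C1-C5 measuring 1.49 Å in the reactant, against C1-C5 measuring 1.56 Å at the transition state. The forecast of 2.20 Å for C1-C5 was 0.64 Å too long.

B: How far has each bond come in bond order?

A: For the two bonds to hydrogen: C6-H6 has made 74% of its change in bond order, and C5-H6 has made 70% of its change in bond order. For the ring bond, C1-C5 has made 11% of its change in bond order. The remaining ring bond appears as C1-C6 with a bond order of 1.10.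

B: And the average?

A: The three forming and breaking bonds have made 52% of their change in bond order on average, with a synchronicity of 0.61 at the transition state. As to the look of the saddle point, the blind forecast that the transition state would be central holds: this is a central transition state.

B: What of the energies?

A: The two sides differ by a -24.8 kcal/mol reaction energy. The way back has a reverse barrier above the product that comes to 91.5 kcal/mol.

B: How high is the forward climb?

A: The data set has a barrier above the reactant that comes to 66.8 kcal/mol. Regarding this height, the blind forecast of 38.0 kcal/mol for the barrier was 28.8 kcal/mol too low.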